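Question: which numbers can be quoted as the barrier of the step below, and how high is each?

The reaction as drawn is `Cl[C:9]1=[CH:7][CH:6]=[CH:2]C1.c1coc(C[CH:5]=[O:8])n1>>Cl[C@@:9]12C[C@@H:2]([CH:6]=[CH:7]1)[C@@H:5](Cc1ncco1)[O:8]2`. Chlorine sits on C9, one end of the diene in the five-membered ring, and C2, the other end, carries hydrogen; a ring methylene joins the two ends. C5 is the aldehyde carbon, bearing a methylene group that leads to a five-membered ring with oxygen and nitrogen. Two bonds form, C2-C5 and C9-O8. C6-C7 rises to a double bond, while C2-C6, C7-C9 and C5-O8 each drop to a single bond.

As drawn, from left to right, this step is a hetero-Diels-Alder reaction of a diene with a heterodienophile.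

From the structures one would expect an aldehyde to be a weak partner for an ordinary diene, because its carbonyl pi bond should be strong and polarized. The forecaster judged that this diene had no strongly donating group. It thought that the chlorine would slightly deactivate the diene. The forecaster reasoned that the ring held the diene in the reactive geometry, and that this would keep the barrier from climbing further. The forecaster expected the reaction to be downhill, since a carbonyl pi bond and a diene pi bond would become a carbon-carbon and a carbon-oxygen sigma bond. It reasoned that this gain would be smaller than in the all-carbon case. A contact between the chlorine and the ether oxygen lone pairs was expected to add some stabilization.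

For the height itself, what follows is electronic energy at ωB97M-V/def2-TZVP on geometries from B3LYP-D3(BJ)/def2-SVP in the gas phase, with each barrier counted from the separated molecules, wherever nothing else is named. The calculation gives a barrier of 16.2 kcal/mol in electronic energy above the separated molecules at ωB97M-V/def2-TZVP//B3LYP-D3(BJ)/def2-SVP in the gas phase. On the electronic barrier, the blind forecast of 25.0 kcal/mol for the barrier in electronic energy above the separated molecules at ωB97M-V/def2-TZVP//B3LYP-D3(BJ)/def2-SVP in the gas phase lies 8.8 kcal/mol over the calculated value.

The kinds of energy now come one after another for this same saddle point. Next in the calculation comes a barrier of 18.5 kcal/mol in electronic energy with zero-point energy above the separated molecules at ωB97M-V/def2-TZVP//B3LYP-D3(BJ)/def2-SVP in the gas phase. Then comes a barrier of 17.6 kcal/mol in enthalpy above the separated molecules at ωB97M-V/def2-TZVP//B3LYP-D3(BJ)/def2-SVP in the gas phase. Free energy brings a barrier of 32.2 kcal/mol in free energy (harmonic, 1 atm) above the separated molecules at ωB97M-V/def2-TZVP//B3LYP-D3(BJ)/def2-SVP in the gas phase. A second treatment of the low modes yields a barrier of 32.9 kcal/mol in free energy (low modes after Grimme, 1 atm) above the separated molecules at ωB97M-V/def2-TZVP//B3LYP-D3(BJ)/def2-SVP in the gas phase.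

The standard state names the reference concentration at which every species is counted, and for dissolved species that is a fixed molarity in place of a fixed gas pressure. On that footing the harmonic treatment yields a barrier of 30.3 kcal/mol in free energy (harmonic, 1 M) above the separated molecules at ωB97M-V/def2-TZVP//B3LYP-D3(BJ)/def2-SVP in the gas phase. The Grimme treatment yields a barrier of 31.0 kcal/mol in free energy (low modes after Grimme, 1 M) above the separated molecules at ωB97M-V/def2-TZVP//B3LYP-D3(BJ)/def2-SVP in the gas phase.

The path has a reaction energy of -10.1 kcal/mol in electronic energy between the minima at the two ends of the path at ωB97M-V/def2-TZVP//B3LYP-D3(BJ)/def2-SVP in the gas phase. Its minima also show a reaction energy of -4.7 kcal/mol in electronic energy between the minima at the two ends of the path at B3LYP-D3(BJ)/def2-SVP in the gas phase. The step ends with a reaction energy of -15.7 kcal/mol in electronic energy between the separate, relaxed molecules of the two sides at ωB97M-V/def2-TZVP//B3LYP-D3(BJ)/def2-SVP in the gas phase. The blind forecast of -12.0 kcal/mol for the reaction energy in electronic energy between the separate, relaxed molecules of the two sides at ωB97M-V/def2-TZVP//B3LYP-D3(BJ)/def2-SVP in the gas phase lies 3.7 kcal/mol over the calculated value.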